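Which bonds have to be made and broken in the step `O=[N+]([O-])c1cccc([C:3]2=[C:8](Cl)[CH2:4][C:6](=[O:5])[CH2:7]2)c1>>[O+:5]#[C-:6].O=[N+]([O-])c1cccc([C:3]([C:8](Cl)=[CH2:4])=[CH2:7])c1`, and what are the molecules on its two sides?

As drawn, from left to right, this step is a cheletropic loss of carbon monoxide from a cyclic ketone to a diene.

Two bonds break, C4-C6 and C7-C6, and both belong to C6, the carbonyl carbon of the ketone. The bonds that are new on the product side join atoms that are already bonded in the reactant, each with a different order as drawn. C4-C8, a single bond in the reactant, rises to a double bond, and C3-C7, also a single bond there, rises to a double bond too. C8-C3, the double bond of the ring, drops to a single bond. C6-O5, a double bond in the ketone, is drawn as a triple bond in the small product, with a positive formal charge on O5 and a negative one on C6.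

The reactant is a ketone with a five-membered ring made up of C3, C8, C4, C6 and C7. Chlorine sits on C8, and a nitrophenyl ring sits on C3, with its nitro group meta to that carbon. C4 and C7 are methylene carbons, and the two sides of the ketone are unlike as drawn: C4 is bonded to the chlorine-bearing carbon, C7 to the aryl-bearing one. One product is carbon monoxide, made up of C6 and O5. The other is an open chain of four carbons in the sequence C4, C8, C3, C7, with C4 and C7 as its methylene ends.

The level is B3LYP-D3(BJ)/def2-SVP in the gas phase, for geometries and harmonic frequencies too; throughout this class one molecule becomes two; both reaction energies are taken between the separate, relaxed molecules of the two sides, the reactant side's energy being taken off the product side's; each species counts as an ideal gas at 1 atm, 298.15 K.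

In electronic energy the reaction energy is 32.8 kcal/mol, in free energy 18.0 kcal/mol: this step's correction comes to -14.8 kcal/mol.

By itself the entropy term is -11.9 kcal/mol: each of the two products has translation and rotation of its own, where the one reactant had a single share; the remaining -2.9 kcal/mol of the correction comes from zero-point energy and thermal enthalpy.

For the 8,144 computed steps of whatever class in which one molecule becomes two, the largest with 24 non-hydrogen atoms, the correction has a median of -15.1 kcal/mol, and four in five lie between -17.1 kcal/mol and -13.3 kcal/mol; a step of an unknown class can go by this: take 15.1 kcal/mol off its electronic reaction energy, give or take 2.0 kcal/mol. The margin is too narrow for some kinds of splitting, though, which take off about 18 kcal/mol.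

In this one class 454 steps are counted: median correction -14.8 kcal/mol, four fifths of them between -15.3 kcal/mol and -14.1 kcal/mol; this step's own correction lies inside that range.

For a further step of the class: take 14.8 kcal/mol off its electronic reaction energy to obtain the one in free energy; margin 0.7 kcal/mol, as far as that range reaches from the median; the two margins come from how far the corrections scatter; the error of the level itself is in neither.

On this step the coarser rule gives 17.7 kcal/mol against 18.0 kcal/mol computed: 0.3 kcal/mol apart, inside the coarser rule's margin of 2.0 kcal/mol.

The class's rule on this step: 32.8 kcal/mol less 14.8 kcal/mol gives 18.0 kcal/mol, which is the computed value to the tenth; on this step the class's rule is the closer of the two. For steps of this kind the more reliable ωB97M-V/def2-TZVP puts the electronic reaction energy about 5 kcal/mol lower than B3LYP-D3(BJ)/def2-SVP does, which would make it about +28 kcal/mol for this step.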